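Here is the step as drawn: `c1(ccccc1)/[CH:8]=[CH:3]/C(=O)N[C@@H](C)c1cccc(N2C[C@@H]3C[C@H]2CO3)c1.[CH:5]1[CH:4]=[CH:9]C[CH:6]=1>>c1ccccc1[C@@H:8]1[C@@H:9]2C[C@@H:6]([CH:5]=[CH:4]2)[C@H:3]1C(N[C@@H](C)c1cc(N2[C@H]3C[C@@H](C2)OC3)ccc1)=O`.

C8-C9 forms. C3-C6 forms. I see no bond break as drawn. C3-C8 turns into a single bond. C9-C4 turns into a single bond, and so does C5-C6. C4-C5 becomes double. This is a Diels-Alder reaction.

Now I look at what sits on the reacting atoms. C3 bears the amide carbonyl. C8 bears the phenyl ring. So the alkene of the substrate has different groups on its two carbons. C9 and C6 carry hydrogen and are joined through the ring methylene. The amide nitrogen carries a carbon with a methyl group and an aryl ring, and that ring bears a bridged bicyclic amine. I mark that group as remote and put it aside. The neural network potential OrbMol v2 provided energies and structures. The potential imitates ωB97M-V/def2-TZVPD. Geometries and energies both include a correction from a small network taught on related steps at the potential's target DFT level.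

The open question is clear to me. The alkene ends differ, so are the two new contacts equal at the saddle point? I check the distances. C3-C6 at the saddle point, 2.23 Å, is longer than C8-C9, 2.16 Å. I set the product picture beside that: a C8-C9 distance of 1.57 Å at the path's product end and a C3-C6 distance of 1.57 Å at the product end of the path.

Next I want the bonding itself, and for that, bond orders (Wiberg) and charges are from GFN2-xTB. The new contacts show C8-C9 with a bond order of 0.35 at the saddle and C3-C6 with a bond order of 0.31. The ring double bonds as drawn show C9-C4 with a bond order of 1.45 and C5-C6 with a bond order of 1.46. The ring bond between them shows C4-C5 with a bond order of 1.41. The alkene bond of the substrate shows C3-C8 with a bond order of 1.43.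

Which partner gives electrons? The cyclopentadiene has given up electron density at the transition state, and the substrate has taken up electron density at the saddle point.

How high is the saddle point? For the energies, values are gas-phase electronic energy, counted from the isolated molecules. The computation finds a 10.1 kcal/mol barrier. The path was traced from one starting conformer.

And where do the products lie? The step comes with a reaction energy of -29.2 kcal/mol between the separate, relaxed molecules of the two sides. The carbonyl group on the alkene lies under the diene (endo), and the other approach is not told here.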